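Student: How high is the barrier when this four-membered lactone splits into an allene and carbon dioxide, and what does the saddle point look like?

Tutor: Let us begin with what a forecaster had in hand. It had the drawn structures, the list of bonds that change, and the setting of the calculation. It had none of the computed numbers. The reactant is `C=[C:4]1[C:9](=O)[O:3][C:2]1(C)C`, a ring of four atoms made of C4, C9, O3 and C2. C4 bears an exocyclic methylene group, C9 bears the carbonyl oxygen, and C2 bears two methyl groups. The products are `C=[C:4]=[C:2](C)C` and `O=[C:9]=[O:3]`. Between the two drawings, C9-C4 breaks and C2-O3 breaks. C2-C4 rises to a double bond, and C9-O3 rises to a double bond as well.

Now the reasoning from the structures alone. The forecaster reasoned that the two methyl groups on C2 could support positive charge there as the carbon-oxygen bond stretches. It thought that the ring oxygen and the carbonyl group would take up the matching negative charge. The forecaster therefore expected C2-O3 to be stretched beyond a bonding distance at the saddle point. For C9-C4 it expected a smaller stretch, and it argued that C4 would have to turn an orbital toward C2 before that bond could give. On the barrier, the forecaster reasoned that the small ring and the two methyl groups should help. It also thought that two sigma bonds would have to be largely broken before the new pi systems could repay the cost. On the look of the saddle point, the forecaster judged that one bond would be well broken and the other moderately so. It pictured the heavy atoms closer to the ring than to separated fragments, and it concluded that the transition state would be central.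

Bond orders (Wiberg, IAO basis) and IAO charges are ours, at B3LYP-D3(BJ)/def2-SVP on the geometries of the RGD1 data set. The saddle point and the energies are that set's own: electronic energies at B3LYP-D3/TZVP in the gas phase, each side as the set optimised it, each molecule on its own. The set assigned the saddle point to this reaction with a trained classifier, and it reports no path followed from it at a DFT level.

Take the geometry before anything else. The reacting atoms form a ring of four atoms at the saddle point. For the carbon-carbon bond of that ring, the optimised structure has C9-C4 measuring 1.71 Å at the transition state. On that distance, the forecast of 1.85 Å for C9-C4 is 0.14 Å longer than the calculated value and counts as a hit. The carbon-oxygen bond comes next, and the same structure shows C2-O3 measuring 2.37 Å. The forecast of 2.05 Å for C2-O3 is 0.32 Å shorter than the calculated value.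

Lengths are one view of a bond, and bond orders are another. Here the comparison is direct: the bond order of C9-C4 at the transition state, 0.62, is larger than that of C2-O3, 0.10. The two bonds that turn into double bonds can be read in the same picture, with a C2-C4 bond order of 1.22 at the transition state and a C9-O3 bond order of 1.52. Each breaking bond can also be given as a share of its whole change between reactant and products: C9-C4 stands at 38% of its change in bond order, and C2-O3 stands at 88% of its change in bond order. C2-O3 is further along than C9-C4 at the transition state. One figure for how evenly the changes are spread is a synchronicity of 0.60 at the transition state. For the pair as a whole, the two breaking bonds have made 63% of their change in bond order on average at the transition state. As to where the saddle point stands between the two sides: the blind forecast that the transition state would be central does not hold: this is a late transition state.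

The energies remain. The two sides of the reaction differ by a -3.8 kcal/mol reaction energy. For the back reaction, allene plus carbon dioxide, the calculation finds a 40.4 kcal/mol reverse barrier above the separate products. In the forward direction, which is what you asked about, there is a 36.6 kcal/mol barrier above the reactant. Against that number, the blind forecast of 36.0 kcal/mol for the barrier lies 0.6 kcal/mol under the calculated value and counts as a hit.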